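`C[C@:9]1(c2ccc(F)cc2)[CH2:7][CH:3]=[N:6]1`

I start with what sits on the ring. The reactant is a four-membered ring of three carbons and one nitrogen. C9 carries a methyl group and a fluorophenyl group, and it is bonded to both N6 and C7. C7 is a plain methylene, and C3 holds a single hydrogen and a double bond to N6. The step as drawn is `C[C@:9]1(c2ccc(F)cc2)[CH2:7][CH:3]=[N:6]1>>C/[C:9](c1ccc(F)cc1)=[N:6]\[CH:3]=[CH2:7]`.

As drawn, from left to right, this step is a four-electron ring opening of a 1-azetine.

Comparing the two sides, C7-C9 breaks, and the ring is gone. C7-C3 rises to a double bond. N6-C9 rises to a double bond. C3-N6 drops to a single bond. The methyl and fluorophenyl groups stay on C9, and the stereocentre drawn at C9 is gone in the product. C7 finishes as the methylene end of an open chain.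

That leaves plenty to ask before any energy comes up. How long is the breaking bond at the saddle point? How far have the other ring bonds moved by then? Does charge gather on either carbon of the breaking bond? How high is the climb, and where does the step finish?

For the answers, by bond order is meant the Wiberg bond order in the IAO basis, by charge the IAO charge, at B3LYP-D3(BJ)/def2-SVP.

The optimised ring begins with C7-C9 measuring 1.57 Å at the reactant end of the path and reaches C7-C9 measuring 2.16 Å at the transition state. The same structure carries a bond order of 0.52 for C7-C9, and C7-C9 has covered 49% of the way to its product bond order. The remaining ring bonds there show a bond order of 1.31 for C7-C3, a bond order of 1.23 for N6-C9 and a bond order of 1.63 for C3-N6. The path has a single stage, and this is a central transition state.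

Now the two carbons of the breaking bond. The starting ring has a charge of -0.29 e on C7 at the reactant end of the path and a charge of 0.15 e on C9. The calculation then places a charge of -0.37 e on C7 at the transition state and a charge of 0.19 e on C9.

On to the cost of opening the ring. For the energies, unless the sentence names something else, read every energy as electronic energy at ωB97X-D/def2-TZVP on geometries from B3LYP-D3(BJ)/def2-SVP in the gas phase and every barrier as measured from the reactant at its lowest located minimum. The computed climb comes out as a barrier of 35.4 kcal/mol at ωB97X-D/def2-TZVP//B3LYP-D3(BJ)/def2-SVP in the gas phase, in electronic energy, above the reactant at its lowest located minimum.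

Does a polar continuum around the molecule change the height? In the calculation, the barrier, counted from the reactant at its lowest located minimum, moves by 0.4 kcal/mol on the way from the gas phase into a conductor-like polarizable continuum model of acetonitrile, at B3LYP-D3(BJ)/def2-SVP, in electronic energy: the two values count as about the same.

Finally, the open-chain product: the step closes with a -6.7 kcal/mol reaction energy at ωB97X-D/def2-TZVP//B3LYP-D3(BJ)/def2-SVP in the gas phase, in electronic energy, between the reactant and the product, each at its lowest located minimum.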